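Let us begin with what stands on the board. In `[CH2-:8][N+:3]#[C:5]CC` an ethyl group sits on C5, and C5 is triple-bonded to N3, which carries a formal positive charge. N3 in turn holds C8, a bare methylene end with a formal negative charge. The alkene `[CH2:4]=[C:9](C)[N+](=O)[O-]` has two very unlike ends: C9 carries a methyl group and a nitro group, and C4 carries only hydrogens.

Two pairings are open to us. In the first, the substituted carbon C5 meets the substituted carbon C9: C5-C9 forms and C8-C4 forms, as in `CC[C:5]#[N+:3][CH2-:8].C[C:9]([N+](=O)[O-])=[CH2:4]>>CC[C:5]1=[N:3][CH2:8][CH2:4][C@@:9]1(C)[N+](=O)[O-]`. In the second, C5 meets the unsubstituted carbon C4: C5-C4 forms and C8-C9 forms, as in `CC[C:5]#[N+:3][CH2-:8].C[C:9]([N+](=O)[O-])=[CH2:4]>>CC[C:5]1=[N:3][CH2:8][C@:9](C)([N+](=O)[O-])[CH2:4]1`. On both paths the bond between C4 and C9 drops to a single bond, and the bond between C5 and N3 drops to a double bond. Each product, as drawn, is a five-membered ring with one nitrogen in it. They differ in where the methyl and nitro groups stand: `CCC1=NCC[C@@]1(C)[N+](=O)[O-]` has them on the ring carbon joined to the ethyl-bearing carbon, and `CCC1=NC[C@](C)([N+](=O)[O-])C1` has them on the ring carbon joined to the methylene carbon.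

The forecaster reasoned that C8 was the nucleophilic end and that C5 was the electrophilic end. It reasoned that the nitro group would pull electron density out of the double bond and leave C4 as the electron-poor carbon. The forecaster judged that C8 should pair with C4 and C5 with C9. It argued that the other pairing would get both polar matchings wrong. The forecaster expected that the substituted carbon at substituted carbon path would have the lower barrier.

What follows is electronic energy at ωB97M-V/def2-TZVP on geometries from B3LYP-D3(BJ)/def2-SVP in the gas phase wherever nothing else is named, with each barrier counted from the separated molecules. On the barriers themselves, the blind forecast that the substituted carbon at substituted carbon path would have the lower barrier does not hold: the barrier in electronic energy above the separated molecules at ωB97M-V/def2-TZVP//B3LYP-D3(BJ)/def2-SVP in the gas phase on the substituted carbon at unsubstituted carbon path, -1.7 kcal/mol, and that on the substituted carbon at substituted carbon path, -1.6 kcal/mol, are about the same.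

Now we walk each path to its saddle point. Charges are IAO charges and bond orders are Wiberg bond orders in the IAO basis, at B3LYP-D3(BJ)/def2-SVP. Take the substituted carbon at substituted carbon path. In the calculation, C5-C9 stands at 12% of its change in bond order at the transition state of the substituted carbon at substituted carbon path, and C8-C4 stands at 23% of its change in bond order. Turning to the substituted carbon at unsubstituted carbon path, C5-C4 stands at 21% of its change in bond order at the transition state of the substituted carbon at unsubstituted carbon path, and C8-C9 stands at 9% of its change in bond order. As for where the saddle points stand along the way, the transition state is early in both paths.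

Set the two barriers next to each other. The barrier in electronic energy above the separated molecules at ωB97M-V/def2-TZVP//B3LYP-D3(BJ)/def2-SVP in the gas phase of the substituted carbon at substituted carbon path and that of the substituted carbon at unsubstituted carbon path lie 0.1 kcal/mol apart, which counts as about the same. The substituted carbon at unsubstituted carbon path and the substituted carbon at substituted carbon path lie too close to name a winner.

What sets the two saddle points apart? We look at the ethyl-bearing carbon, where the charge on C5 at the transition state of the substituted carbon at unsubstituted carbon path, 0.06 e, is more negative than that at the transition state of the substituted carbon at substituted carbon path, 0.09 e. At the methylene end of the same molecule, the charge on C8 at the transition state of the substituted carbon at unsubstituted carbon path, -0.25 e, is more positive than that at the transition state of the substituted carbon at substituted carbon path, -0.28 e. The two carbons of the alkene carry -0.26 e on C4 at the transition state of the substituted carbon at unsubstituted carbon path and 0.00 e on C9. On the other path they carry -0.29 e on C4 at the transition state of the substituted carbon at substituted carbon path and 0.03 e on C9.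

Next, the products. The reaction energy in electronic energy between the separate, relaxed molecules of the two sides at ωB97M-V/def2-TZVP//B3LYP-D3(BJ)/def2-SVP in the gas phase on the substituted carbon at unsubstituted carbon path, -80.0 kcal/mol, is lower than that on the substituted carbon at substituted carbon path, -78.9 kcal/mol. Finally, the barrier in electronic energy above the separated molecules at B3LYP-D3(BJ)/def2-SVP in the gas phase on the substituted carbon at unsubstituted carbon path, -5.7 kcal/mol, and that on the substituted carbon at substituted carbon path, -5.6 kcal/mol, are about the same.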